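`C[B:2](C)[CH2:4]/[CH:8]=[CH:9]/C1CC1`

Boron B2 in the reaction `C[B:2](C)[CH2:4]/[CH:8]=[CH:9]/C1CC1>>C[B:2](C)[C@@H:9](C1CC1)[CH:8]=[CH2:4]` carries two methyl groups and sits on the methylene carbon C4; next to C4 stands C8, doubly bonded to C9, and C9 bears a cyclopropyl ring. On the product side B2 sits on C9, which also holds the ring and C8, and C4 has become a terminal methylene end. The B2-C9 bond forms and the B2-C4 bond breaks, while C4-C8 rises to a double bond and C8-C9 drops to a single bond. As drawn, from left to right, this step is a 1,3-borotropic shift of an allylboron compound.

The forecaster pictured the empty p orbital on boron reaching over the pi system, with the B2-C4 bond stretching and the B2-C9 bond forming. It reasoned that this vacant orbital would keep the intrinsic barrier low. It also reasoned that conjugation of the cyclopropyl group with the internal C8-C9 double bond would stabilise the reactant. The product was expected to give up that conjugation, to carry a terminal alkene and to hold boron on a secondary carbon by a weaker bond; the forecaster concluded that these changes would make the step uphill. The forecaster thought that the ring would help the transition state a little by easing partial positive character at C9. It expected a barrier somewhat above that of the bare allylborane, with boron having to bond to a secondary carbon bearing a ring.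

Energies are given in electronic energy at ωB97M-V/def2-TZVP//B3LYP-D3(BJ)/def2-SVP in the gas phase, unless something else is named, and a barrier is counted from the reactant at its lowest located minimum. For the saddle point between the two structures, the calculation gives a 13.4 kcal/mol barrier in electronic energy above the reactant at its lowest located minimum at ωB97M-V/def2-TZVP//B3LYP-D3(BJ)/def2-SVP in the gas phase. On the height of that saddle point, the blind forecast of 15.0 kcal/mol for the barrier in electronic energy above the reactant at its lowest located minimum at ωB97M-V/def2-TZVP//B3LYP-D3(BJ)/def2-SVP in the gas phase came out 1.6 kcal/mol too high, which counts as a hit.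

The same optimised structures can be taken to other levels. The barrier in electronic energy above the reactant at its lowest located minimum in the gas phase, always with the saddle point and the minima on both sides as optimised at B3LYP-D3(BJ)/def2-SVP, comes to 16.2 kcal/mol at B3LYP-D3(BJ)/def2-SVP, 16.5 kcal/mol at B3LYP-D3(BJ)/6-31G(d), 10.9 kcal/mol at PBE0-D3(BJ)/def2-SVP, 13.1 kcal/mol at ωB97X-D/def2-SVP and 13.4 kcal/mol at ωB97M-V/def2-TZVP. Each of these can be set against the level of the geometry itself. Keeping the functional, going from B3LYP-D3(BJ)/def2-SVP to B3LYP-D3(BJ)/6-31G(d)//B3LYP-D3(BJ)/def2-SVP, in electronic energy in the gas phase, moves the barrier, counted from the reactant at its lowest located minimum, by 0.3 kcal/mol, which counts as about the same. With another functional, going from B3LYP-D3(BJ)/def2-SVP to PBE0-D3(BJ)/def2-SVP//B3LYP-D3(BJ)/def2-SVP, in electronic energy in the gas phase, lowers the barrier, counted from the reactant at its lowest located minimum, by 5.3 kcal/mol. With a third, going from B3LYP-D3(BJ)/def2-SVP to ωB97X-D/def2-SVP//B3LYP-D3(BJ)/def2-SVP, in electronic energy in the gas phase, lowers the barrier, counted from the reactant at its lowest located minimum, by 3.1 kcal/mol.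

The step ends in the allylic isomer with boron on C9. The path carries a reaction energy in electronic energy between the minima at the two ends of the path at ωB97M-V/def2-TZVP//B3LYP-D3(BJ)/def2-SVP in the gas phase that comes to 3.3 kcal/mol. It also carries a reaction energy in electronic energy between the minima at the two ends of the path at B3LYP-D3(BJ)/def2-SVP in the gas phase that comes to 4.5 kcal/mol. The step further has a reaction energy in electronic energy between the separate, relaxed molecules of the two sides at ωB97M-V/def2-TZVP//B3LYP-D3(BJ)/def2-SVP in the gas phase that comes to 3.3 kcal/mol. The blind forecast of 4.0 kcal/mol for the reaction energy in electronic energy between the separate, relaxed molecules of the two sides at ωB97M-V/def2-TZVP//B3LYP-D3(BJ)/def2-SVP in the gas phase came out 0.7 kcal/mol too high, which counts as a hit.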